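Question: for the step `C[C:4]#[C:7]C.Clc1cccc([S:9][OH:6])c1>>C/[CH:4]=[C:7](\C)[S@@:9](c1cccc(Cl)c1)=[O:6]`, which bonds change, how do they change along the path, and how high is the barrier?

Start with the drawn structures. The alkyne `C[C:4]#[C:7]C` has two carbons, C4 and C7, joined by a triple bond, and each of them carries one methyl group. This alkyne is symmetrical as drawn, so the labels alone tell C4 and C7 apart. The second partner `[OH:6][S:9]c1cccc(Cl)c1` has a sulfur atom, S9, bonded to a benzene ring and to O6. That ring also carries a chlorine atom, meta to S9, and O6 carries H6. In the drawn product `C/[CH:4]=[C:7](\C)[S@:9](=[O:6])c1cccc(Cl)c1`, C4 bears the former H6 and C7 bears S9, each of the two carbons keeps its methyl group, and the two carbons are joined by a double bond. O6 remains on S9, now drawn with a double bond to sulfur, and the benzene ring remains on S9 as well. Reading the two sides against each other, C4-H6 forms, C7-S9 forms and O6-H6 breaks. So two bonds form and one breaks, and the atoms to watch are C4, C7, S9, O6 and H6.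

The step drawn here, read from left to right, is a syn addition of a sulfenic acid to an alkyne over five centres, giving the vinyl sulfoxide.

Energies and bond orders come next, and two conventions hold for them. What follows is electronic energy at B3LYP-D3(BJ)/def2-SVP in the gas phase, with each barrier counted from the complex of the two partners, wherever nothing else is named. Bond orders are Wiberg bond orders in the IAO basis and charges are IAO charges.

Look at H6 and at S9 here: 26% into the stretch of the path in which the bonds change, the electronic energy at B3LYP-D3(BJ)/def2-SVP in the gas phase stands at 17.5 kcal/mol above the complex of the two partners; C4-H6 is 1.67 Å long (bond order 0.16), C7-S9 is 2.56 Å long (0.15), O6-H6 is 1.03 Å long (0.70).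

Where does the transition state lie? 40% of the stretch of the path in which the bonds change lies before the transition state. How far have the three bonds come there? The three forming and breaking bonds have made 43% of their change in bond order at the transition state, on average: by that measure (under 40% early, over 60% late) it is central; where it lies on the way, in per cent of the stretch, is another measure. How high is that saddle point? The calculation finds a 21.9 kcal/mol barrier at B3LYP-D3(BJ)/def2-SVP in the gas phase, in electronic energy, above the complex of the two partners. Beside it stands a 24.6 kcal/mol barrier at ωB97M-V/def2-TZVP//B3LYP-D3(BJ)/def2-SVP in the gas phase, in electronic energy, above the complex of the two partners.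

Do O6-H6 and C4-H6 change together or one after the other? Along the path O6-H6 and C4-H6 change together. At the transition state, O6-H6 and C4-H6 are about equally far along. And where in the stretch does C7-S9 make its change? C7-S9 reaches half of its change at 45% of the stretch of the path in which the bonds change.

Turn again to H6 and S9: 50% into the stretch of the path in which the bonds change, the electronic energy at B3LYP-D3(BJ)/def2-SVP in the gas phase stands at 18.1 kcal/mol above the complex of the two partners; C4-H6 is 1.16 Å long (bond order 0.69), C7-S9 is 2.38 Å long (0.48), O6-H6 is 1.51 Å long (0.20).

The point at 50% of that stretch is not the path's end: its energy stands 27.5 kcal/mol above the minimum at the product end of the path. For the whole step the calculation gives a reaction energy of -9.4 kcal/mol at B3LYP-D3(BJ)/def2-SVP in the gas phase, in electronic energy, between the minima at the two ends of the path. The def2-SVP basis is too small for the bonds of oxidised sulfur. B3LYP-D3(BJ)/def2-SVP puts this step's reaction energy too high: on the same geometries ωB97M-V/def2-TZVP gives -17.5 kcal/mol.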